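On the left of the drawn reaction, `CO[C:9]1=[N:1][CH2:6][CH2:5]1>>CO[C:9]([N:1]=[CH2:6])=[CH2:5]`, a methoxy group stands on C9, and C9 is joined by a double bond to N1 and by a single bond to C5. N1 carries C6, C5 carries C6 as well, and each of these two carbons has two hydrogens and nothing else. So C9, N1, C6 and C5 make up a four-membered ring, and the methoxy group is its only substituent. The step drawn here, read from left to right, is a four-electron ring opening of a 1-azetine.

Reading across the arrow, C5-C6 breaks, C5-C9 rises to a double bond, N1-C6 rises to a double bond, and C9-N1 drops to a single bond. The methoxy group stays on C9, and the right-hand side is an open chain with no ring left. The saddle point of this change and the minima on both sides were optimised at B3LYP-D3(BJ)/def2-SVP. Three other levels then take those optimised structures as they stand, as single points. What does each of them do to the barrier, and in which direction? How high is the barrier at each? And what becomes of the energy gap between ring and open chain? For the numbers, unless something else is named, an energy here is an electronic energy at B3LYP-D3(BJ)/def2-SVP in the gas phase, and a barrier is counted from the reactant at its lowest located minimum.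

Start with the level whose name opens just as the geometry's own does. Set against B3LYP-D3(BJ)/def2-SVP, B3LYP-D3(BJ)/6-31G(d)//B3LYP-D3(BJ)/def2-SVP moves the barrier, counted from the reactant at its lowest located minimum, by 0.8 kcal/mol, which counts as about the same, both in electronic energy in the gas phase. Two levels with names of their own come next, one at a time. Set against B3LYP-D3(BJ)/def2-SVP, M06-2X/def2-TZVP//B3LYP-D3(BJ)/def2-SVP raises the barrier, counted from the reactant at its lowest located minimum, by 3.7 kcal/mol, both in electronic energy in the gas phase. The last name on the list is the remaining one. Set against B3LYP-D3(BJ)/def2-SVP, ωB97M-V/def2-TZVP//B3LYP-D3(BJ)/def2-SVP raises the barrier, counted from the reactant at its lowest located minimum, by 3.6 kcal/mol, both in electronic energy in the gas phase.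

Now the barrier itself, for the opening of the ring in `COC1=NCC1`. The step starts from a 37.2 kcal/mol barrier in electronic energy above the reactant at its lowest located minimum at B3LYP-D3(BJ)/def2-SVP in the gas phase. In the same order of names, the ring opening then shows a 38.0 kcal/mol barrier in electronic energy above the reactant at its lowest located minimum at B3LYP-D3(BJ)/6-31G(d)//B3LYP-D3(BJ)/def2-SVP in the gas phase. Next stands a 40.8 kcal/mol barrier in electronic energy above the reactant at its lowest located minimum at M06-2X/def2-TZVP//B3LYP-D3(BJ)/def2-SVP in the gas phase. The last entry for the saddle point is a 40.7 kcal/mol barrier in electronic energy above the reactant at its lowest located minimum at ωB97M-V/def2-TZVP//B3LYP-D3(BJ)/def2-SVP in the gas phase.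

That leaves the two ends of the step, the ring `COC1=NCC1` and the open chain `C=NC(=C)OC`. Between them the calculation has a 1.0 kcal/mol reaction energy in electronic energy between the separate, relaxed molecules of the two sides at B3LYP-D3(BJ)/def2-SVP in the gas phase. The next name on the list brings a 2.8 kcal/mol reaction energy in electronic energy between the separate, relaxed molecules of the two sides at B3LYP-D3(BJ)/6-31G(d)//B3LYP-D3(BJ)/def2-SVP in the gas phase. For the same ring and chain there is then a 4.3 kcal/mol reaction energy in electronic energy between the separate, relaxed molecules of the two sides at M06-2X/def2-TZVP//B3LYP-D3(BJ)/def2-SVP in the gas phase. The list closes with a 6.2 kcal/mol reaction energy in electronic energy between the separate, relaxed molecules of the two sides at ωB97M-V/def2-TZVP//B3LYP-D3(BJ)/def2-SVP in the gas phase.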